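The forecaster could see the drawn structures, the list of bonds that change, and nothing computed: no length, no bond order, no energy. The reactants are `[O:9]=[CH2:3]` and `C=C(C)[CH:4]([OH:8])[C:1](=C)C`; the products are `C=[C:1](C)[CH2:3][OH:9]` and `C=C(C)[CH:4]=[O:8]`. In the alcohol, C1 is bonded to C4, C4 carries O8, and O8 carries H8. In the products, C1 is bonded to C3, and the former H8 sits on O9. Two bonds form, C3-C1 and O9-H8. Two bonds break, C1-C4 and H8-O8. C4-O8 rises to a double bond, and C3-O9 drops to a single bond. The reacting atoms form a ring of six atoms at the transition state.

The forecaster reasoned that the group transferred between the two carbons is an alkenyl group bound through its own unsaturated carbon. It reasoned that breaking a strong carbon-carbon single bond with no metal and no catalyst would be costly. The forecaster thought that the pi system of the transferred carbon could bridge the two carbons and would help somewhat. It thought that the conjugated aldehyde developing on the C4 side would also ease the breaking of the bond. Even so, the barrier was expected to be high, and the forecaster judged that moving carbon should cost more than moving hydride in the analogous transfer. On the position of the transition state, the forecaster argued that a very reactive carbonyl group would be consumed and a conjugated one made, so the energy balance should be only mildly favourable. From that it inferred that the transition state would be central. The transferred carbon was expected to sit about equally between its old and its new partner, and the forecaster guessed the C3-C1 distance accordingly. For the proton, the forecaster pictured O9 becoming alkoxide-like and pulling on H8, so that H8 should be partly shared. The H8-O8 bond was therefore expected to be stretched, with the hydrogen not handed over.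

The RGD1 data set reports no path followed from this saddle point at a DFT level; it assigned the saddle point to this reaction with a trained classifier. The saddle point and the energies are the set's: electronic energies at B3LYP-D3/TZVP in the gas phase, each side as the set optimised it, each molecule on its own. Ours, at B3LYP-D3(BJ)/def2-SVP on the set's geometries, are the bond orders (Wiberg, IAO basis) and the IAO charges.

Geometry comes before energy. The optimised saddle point has C3-C1 measuring 1.84 Å at the transition state. On this new carbon-carbon contact: the forecast of 2.00 Å for C3-C1 was 0.16 Å too long. The bond that C1 gives up appears with C1-C4 measuring 1.97 Å. On the oxygen side of the ring, the structure shows H8-O8 measuring 1.11 Å. The forecast of 1.15 Å for H8-O8 was 0.04 Å too long, which counts as a hit. The other contact of the hydrogen appears with O9-H8 measuring 1.30 Å.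

The bond orders describe the same picture in another measure. For the two bonds that form, the bond order of C3-C1 at the transition state, 0.60, is larger than that of O9-H8, 0.34. For the two that break, the bond order of C1-C4 at the transition state, 0.53, and that of H8-O8, 0.53, are about the same. As shares of each bond's change, C3-C1 stands at 60% of its change in bond order at the transition state, and O9-H8 stands at 39% of its change in bond order. Across the set, the four forming and breaking bonds have made 46% of their change in bond order on average. As to where the saddle point lies between the two sides, the blind forecast that the transition state would be central holds: the transition state is central.

The energies remain. The calculation yields a -9.2 kcal/mol reaction energy. The way back has a reverse barrier above the separate products that comes to 53.2 kcal/mol. In the forward direction the saddle point stands for a 44.0 kcal/mol barrier above the separate reactants. For this height, the blind forecast of 50.0 kcal/mol for the barrier was 6.0 kcal/mol too high.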